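Question: for the shift of a methyl group from carbon to the neighbouring azo nitrogen in `C/[N:9]=[N:3]/[CH:5](C)[CH3:1]>>C/[N:9]=[N+:3](\[CH3:1])[CH-:5]C`, how high is the barrier, and what does the transition state look like?

A forecaster was shown the two drawn structures, the list of bonds that change, and the level and medium of the calculation; no computed number was available to it. The drawings say this much. In the reactant `C/[N:9]=[N:3]/[CH:5](C)[CH3:1]`, the methyl carbon C1 is bonded to C5, and C5 is bonded to N3 of the azo group. In the product `C/[N:9]=[N+:3](\[CH3:1])[CH-:5]C`, C1 is bonded to N3, which is drawn with a positive formal charge, and C5 is drawn with a negative one. So C5-C1 breaks and C1-N3 forms, and the three reacting atoms C1, C5 and N3 make a three-membered ring at the saddle point.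

The forecaster reasoned that turning a neutral azo compound into a charge-separated species should cost much energy. It thought that a methyl group would migrate poorly, because it has no low-lying orbitals or pi system that could stabilise a three-centre arrangement. The forecaster argued that the receiving nitrogen would have to take on a positive charge, and that the remaining methyl group on the carbanion carbon would give only weak help. The forecaster held that the azo pi system would not assist. The forecaster concluded that the barrier should be very high. Since the product was expected to lie well above the reactant, the forecaster inferred that the transition state would look like the product. It pictured the breaking bond as substantially stretched, and it pictured the forming bond as already fairly developed.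

Now the calculation, geometry before energy. The saddle point has C1-N3 at 1.96 Å and C5-C1 at 2.21 Å at the transition state. For what comes next, the charges are IAO charges and the bond orders are of Wiberg's kind, in the IAO basis, at B3LYP-D3(BJ)/def2-SVP on the data set's geometries. The migrating carbon is held by a C1-N3 bond order of 0.43 at the transition state and a C5-C1 bond order of 0.37. On how far each has come: C1-N3 has made 45% of its change in bond order, and C5-C1 has made 63% of its change in bond order. On the average of the two: the two forming and breaking bonds have made 54% of their change in bond order on average. The two other bonds at the receiving nitrogen show a C5-N3 bond order of 1.34 and an N3-N9 bond order of 1.53. The charges give C1 with a charge of -0.34 e and C5 with a charge of 0.00 e.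

On the energies a convention is needed: unless something else is named, an energy here is an electronic energy at B3LYP-D3/TZVP in the gas phase, and a barrier is counted from the reactant as the data set optimised it on its own. The energies are the RGD1 data set's own, at B3LYP-D3/TZVP; the set assigned the saddle point to this reaction with a trained classifier and reports no path followed from it at a DFT level; bond orders and charges are ours, at B3LYP-D3(BJ)/def2-SVP on the data set's geometries. The calculation gives a 73.4 kcal/mol barrier in electronic energy at B3LYP-D3/TZVP in the gas phase (above the reactant as the data set optimised it on its own). For the balance between the two sides it gives a reaction energy of 27.8 kcal/mol in electronic energy at B3LYP-D3/TZVP in the gas phase (between the molecules of the two sides, each as the data set optimised it on its own). For the back reaction it gives a 45.6 kcal/mol reverse barrier in electronic energy at B3LYP-D3/TZVP in the gas phase (above the product as the data set optimised it on its own).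

The verdicts, item by item. On the height: the blind forecast of 68.0 kcal/mol for the barrier in electronic energy at B3LYP-D3/TZVP in the gas phase (above the reactant as the data set optimised it on its own) came out 5.4 kcal/mol too low. On the forming bond: the blind forecast of 1.88 Å for C1-N3 at the transition state came out 0.08 Å too short, which counts as a hit. On the breaking bond: the forecast of 2.05 Å for C5-C1 came out 0.16 Å too short. On the position of the saddle point: the blind forecast that the transition state would be late does not hold: this is a central transition state.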